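Here is the step on our board: `C(CC[CH2:8][Br:5])[N:6]([C@H](c1ccc(cc1)OCC=C)CO)C[C@H]1NC[C@H](O)[C@@H]1O>>[C@H]1([C@@H]([C@@H](C[N+:6]2(CCC[CH2:8]2)[C@H](c2ccc(OCC=C)cc2)CO)NC1)O)O.[Br-:5]`. The forecaster reasoned that a neutral molecule gives a cation and a bromide anion here, and that nothing in the gas phase would solvate the developing ions. What happens here is a displacement of bromide by an amine of the same chain, which closes a ring.

Let us stay with that line of thought for a while. The forecaster concluded that the charges would have to be paid for by stretching the carbon-bromine bond, and that this cost would weigh on the barrier. Several things should lower that cost. The forecaster expected the tether to hold the lone pair of N6 close to C8. The forecaster thought bromide a good leaving group with a weak bond to carbon. The forecaster pictured the hydroxyl groups and the ring amine hydrogen reaching toward the departing bromide, and it thought the attraction within the ion pair would help as well. The forecaster then weighed the other side of the ledger. It reasoned that N6 would pay for forming a quaternary centre with its branched benzylic substituent and its substituted methylene. It reasoned that the tether would bend the nitrogen-carbon-bromine angle away from linear. The forecaster concluded from this balance that C8-Br5 would be stretched beyond its normal length at the saddle point, and that N6-C8 would be fairly developed there.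

Now we turn to the calculation. A neural network potential named OrbMol v2 supplied both geometries and energies. Gas-phase electronic energy is meant, counted from the starting minimum.

Which way does the energy of the whole step go? We find a -9.8 kcal/mol reaction energy between the two end minima, where the products stay together as an ion pair. And how high is the step? The calculation gives a 28.7 kcal/mol barrier. The blind guess of 24.0 kcal/mol for the barrier turned out 4.7 kcal/mol too low. The barrier rests on a single starting conformer.

Let us look at the two bonds, one at a time. The Wiberg bond orders stem from GFN2-xTB. We take the carbon-bromine bond next, with C8-Br5 of length 1.96 Å at the reactant end of the path. Alongside it we set a bond order of 0.54 for C8-Br5 at the saddle point and C8-Br5 at 2.51 Å in the transition structure. The guess of 2.60 Å for C8-Br5 turned out 0.09 Å too long.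

Now the new bond, with an N6-C8 distance of 1.52 Å at the end of the path. Beside that we write a bond order of 0.34 for N6-C8 in the transition state and N6-C8 at 2.02 Å in the transition structure. The guess of 2.07 Å for N6-C8 was 0.05 Å too long. The potential stands in for ωB97M-V in def2-TZVPD.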